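What sits where in `COc1cccc([S@:2](=O)[O:9][CH2:4][C:6](Cl)=[CH2:3])c1>>COc1cccc([S:2](=O)([CH2:3][C:6](Cl)=[CH2:4])=[O:9])c1`: S2 carries an aryl ring with a methoxy group meta to the sulfur, plus one doubly bonded oxygen and O9 on a single bond. O9 leads to the methylene C4, and C4 is joined to C6, which bears the chlorine and a double bond to the terminal methylene C3. On the right, S2 holds C3 and both oxygens, the aryl ring is still in place, and the chlorine is still on C6.

The step drawn here, read from left to right, is a [2,3] rearrangement of an allyl sulfinate to an allyl sulfone.

Reading the bonds off the drawing: C3-S2 forms and C4-O9 breaks in the same step. C6-C4 rises to a double bond, C3-C6 drops to a single bond, and O9-S2 rises to a double bond. At the saddle point the reacting atoms form a ring of five atoms.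

The saddle point and the minima on both sides were optimised at B3LYP-D3(BJ)/def2-SVP, and every other level here is a single point on those geometries. So what is open? How high is the barrier at the geometry's own level, what do the single points give for it, and does the reaction energy keep its sign from level to level?

The setting, unless another is named: electronic energy, B3LYP-D3(BJ)/def2-SVP, the gas phase, with a barrier measured from the reactant at its lowest located minimum.

The calculation gives a barrier of 36.5 kcal/mol at B3LYP-D3(BJ)/def2-SVP in the gas phase, in electronic energy, above the reactant at its lowest located minimum. A single point with a different basis set yields a barrier of 34.6 kcal/mol at B3LYP-D3(BJ)/6-31G(d)//B3LYP-D3(BJ)/def2-SVP in the gas phase, in electronic energy, above the reactant at its lowest located minimum. Changing the functional and keeping the original basis set, there is a barrier of 37.7 kcal/mol at PBE0-D3(BJ)/def2-SVP//B3LYP-D3(BJ)/def2-SVP in the gas phase, in electronic energy, above the reactant at its lowest located minimum. That same functional with a further basis set brings a barrier of 31.4 kcal/mol at PBE0-D3(BJ)/def2-TZVP//B3LYP-D3(BJ)/def2-SVP in the gas phase, in electronic energy, above the reactant at its lowest located minimum.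

Now the reaction energies, in the same order of levels. The geometry's own level has a reaction energy of 3.3 kcal/mol at B3LYP-D3(BJ)/def2-SVP in the gas phase, in electronic energy, between the reactant and the product, each at its lowest located minimum. The single point with the different basis set comes to a reaction energy of -0.3 kcal/mol at B3LYP-D3(BJ)/6-31G(d)//B3LYP-D3(BJ)/def2-SVP in the gas phase, in electronic energy, between the reactant and the product, each at its lowest located minimum. Next stands a reaction energy of -0.2 kcal/mol at PBE0-D3(BJ)/def2-SVP//B3LYP-D3(BJ)/def2-SVP in the gas phase, in electronic energy, between the reactant and the product, each at its lowest located minimum. The list closes with a reaction energy of -13.8 kcal/mol at PBE0-D3(BJ)/def2-TZVP//B3LYP-D3(BJ)/def2-SVP in the gas phase, in electronic energy, between the reactant and the product, each at its lowest located minimum.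

Then the shifts in the barrier, each counted against the geometry's own level. From B3LYP-D3(BJ)/def2-SVP to B3LYP-D3(BJ)/6-31G(d)//B3LYP-D3(BJ)/def2-SVP the barrier, counted from the reactant at its lowest located minimum, falls by 1.9 kcal/mol; both barriers are in electronic energy in the gas phase. For the single point with the other functional, from B3LYP-D3(BJ)/def2-SVP to PBE0-D3(BJ)/def2-SVP//B3LYP-D3(BJ)/def2-SVP the barrier, counted from the reactant at its lowest located minimum, rises by 1.2 kcal/mol; both barriers are in electronic energy in the gas phase. And for the final single point, from B3LYP-D3(BJ)/def2-SVP to PBE0-D3(BJ)/def2-TZVP//B3LYP-D3(BJ)/def2-SVP the barrier, counted from the reactant at its lowest located minimum, falls by 5.1 kcal/mol; both barriers are in electronic energy in the gas phase.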